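Bonds to make and break in `O[CH2:4]O.C[C:8](O)=[O:6]>>C[C:8](O)([OH:6])[CH:4](O)O`: C4-C8 and H4-O6 are made, C4-H4 is broken. In this step, as in every member of its class, a carbon-carbon bond forms, a hydrogen-oxygen bond forms, a carbon-hydrogen bond breaks and a carbon-oxygen double bond becomes a single bond; the members are steps that start from two molecules, all from a public data set and recomputed here. In the steps of one class the same bonds change and the same ones share an atom; the members have at most 10 non-hydrogen atoms. Now the atoms. Methanediol is a single carbon, C4, carrying two hydroxyl groups and two hydrogens, and H4 is one of those hydrogens. Acetic acid has its acid carbon, C8, bearing a methyl group, a hydroxyl group and the doubly bonded oxygen O6. As drawn, C4 has four neighbours and C8 has three. The bonded pair C4 and H4 from methanediol meets the bonded pair C8 and O6 from acetic acid. C4 attaches to C8, the carbon end of the carbonyl, and O6, its oxygen end, takes up H4. At the saddle point, C4, H4, O6 and C8 make up a ring of four atoms. C8-O6 drops to a single bond. The product has a new carbon-carbon bond, C4-C8, which gives a chain of three carbons, and a new hydroxyl group on C8, made of O6 and H4. C8 now bears the methyl group, two hydroxyl groups and C4; C4 bears two hydroxyl groups, one hydrogen and C8. The two barriers told here count from the separated molecules; in this class two molecules meet at the saddle point; all at B3LYP-D3(BJ)/def2-SVP in the gas phase, the geometries and harmonic frequencies too. To the electronic barrier is added the change in zero-point energy, the energy that a molecule's vibrations keep even at absolute zero. The electronic barrier of this step, 79.2 kcal/mol, becomes 76.3 kcal/mol with zero-point energy: the correction amounts to -2.9 kcal/mol. 86 steps counted for the class: a median correction of -2.0 kcal/mol, four in five between -2.9 kcal/mol and -1.0 kcal/mol; this step's correction lies at the lower end of that range. The rule to carry over: electronic barrier less 2.0 kcal/mol gives the barrier with zero-point energy, within 1.0 kcal/mol for at least four in five counted steps. Checked on this step itself: 77.2 kcal/mol from the rule, 76.3 kcal/mol from the calculation, a distance of 0.9 kcal/mol, inside the margin.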